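`C[N+:2]([B-:8](F)(F)[CH2:5][C:6](c1ccco1)=[CH2:4])=[CH2:1]`

One swap between the two reactions: the group on C6 is 2-furyl in one member and 3-chlorophenyl in the other, and everything else is identical. The 2-furyl reaction as drawn is `C[N+:2]([B-:8](F)(F)[CH2:5][C:6](c1ccco1)=[CH2:4])=[CH2:1]>>C[N:2]([B:8](F)F)[CH2:1][CH2:4][C:6](c1ccco1)=[CH2:5]`, and the 3-chlorophenyl reaction is `C[N+:2]([B-:8](F)(F)[CH2:5][C:6](c1cccc(Cl)c1)=[CH2:4])=[CH2:1]>>C[N:2]([B:8](F)F)[CH2:1][CH2:4][C:6](c1cccc(Cl)c1)=[CH2:5]`.

Reading the drawing: N2 carries the positive formal charge, B8 the negative one, and the two are bonded. C1 is the methylene end on N2, C4 is the methylene end of the alkene, and C5 is the carbon between C6 and B8. C4-C1 forms and C5-B8 breaks in the same step. C4-C6 drops to a single bond, C6-C5 rises to a double bond, and N2-C1 drops to a single bond. The reacting atoms make a ring of six: C1, N2, B8, C5, C6, C4.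

Where does the varied group sit? On C6, which lies on neither the forming bond nor the breaking bond, right next to both. What does the swap do to the barrier? What happens at C4-C1 and at C5-B8? Where does the step end?

For the energies, unless something else is named, barriers are counted from the reactant at its lowest located minimum and given in electronic energy, in the gas phase, at ωB97M-V/def2-TZVP//B3LYP-D3(BJ)/def2-SVP. Comparing the two barriers, going from the 2-furyl member to the 3-chlorophenyl member raises the barrier in electronic energy above the reactant at its lowest located minimum at ωB97M-V/def2-TZVP//B3LYP-D3(BJ)/def2-SVP in the gas phase by 1.5 kcal/mol, from 7.0 kcal/mol to 8.5 kcal/mol.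

Now each transition state, bond by bond. Bond orders are Wiberg bond orders in the IAO basis and charges are IAO charges, at B3LYP-D3(BJ)/def2-SVP. C4 is a neighbour of C6 and takes on the new bond. The bond to begin with is C4-C1, then C5-B8 on the other side of C6. How far has each come, and what charges sit on the atoms at their ends? The two members are about the same in the share of its change in bond order that C4-C1 has made, the share of its change in bond order that C5-B8 has made, the charge on C4, the charge on C5, the charge on B8 and the charge on C1, all at the transition state.

Inside each member, which of the two bonds has moved further? C4-C1 is further along than C5-B8 at the transition state of the 2-furyl member. And in the 3-chlorophenyl member? At the transition state of the 3-chlorophenyl member, C5-B8 is less advanced than C4-C1. Along the path, the transition state is early in both members.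

Where does the step end? The reaction energy in electronic energy between the reactant and the product, each at its lowest located minimum at ωB97M-V/def2-TZVP//B3LYP-D3(BJ)/def2-SVP in the gas phase for the 2-furyl member, -24.0 kcal/mol, and that for the 3-chlorophenyl member, -23.7 kcal/mol, are about the same.

Back to the barrier: the barrier in electronic energy above the reactant at its lowest located minimum at B3LYP-D3(BJ)/def2-SVP in the gas phase for the 2-furyl member, 3.3 kcal/mol, and that for the 3-chlorophenyl member, 3.9 kcal/mol, are about the same.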